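`C[N:3]=[N+:8]=[N-:4].C[C:5]#[C:9]c1cc(F)cc(F)c1`

Two bonds to make, N3-C5 and N4-C9, in `C[N:3]=[N+:8]=[N-:4].C[C:5]#[C:9]c1cc(F)cc(F)c1>>C[n:3]1[n:8][n:4][c:9](-c2cc(F)cc(F)c2)[c:5]1C`. Nothing gets broken outright: N3-N8, N8-N4 and C5-C9 are all still present in the product, where they are ring bonds. The step drawn here, read from left to right, is a 1,3-dipolar cycloaddition of an azide to an alkyne.

Now the partners, atom by atom. The azide is `C[N:3]=[N+:8]=[N-:4]`, methyl azide, a chain of three nitrogens. N3 carries the methyl group, N8 is the middle atom with the formal plus charge, and N4 is the bare terminal atom with the formal minus charge. N3-N8 and N8-N4 are both drawn double. The alkyne is `C[C:5]#[C:9]c1cc(F)cc(F)c1`, and C5-C9 is its triple bond. C5 bears a methyl group. C9 bears a phenyl ring with two fluorines, each meta to the ring carbon attached to C9. No fluorine sits on a reacting atom or next to one, and none of the reacting atoms bears a hydrogen.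

The two ends of the alkyne differ, and the drawing fixes the pairing: methyl-bearing C5 goes with methyl-bearing N3, and aryl-bearing C9 goes with bare N4. Counting neighbours as drawn, N3 goes from two to three, N4 from one to two, and C5 and C9 each from two to three. N8 stays at two.

The product is `C[c:5]1[c:9](-c2cc(F)cc(F)c2)[n:4][n:8][n:3]1C`, a triazole: a five-membered ring running N3, N8, N4, C9, C5 and back to N3, with three nitrogens in a row and two carbons. Its two methyl groups stand on neighbouring ring atoms, N3 and C5, with the new bond N3-C5 between them. C9 keeps the difluorophenyl ring and is bonded to N4. N8 and N4 carry no substituent. The formal charges of the azide are gone, and the product is drawn neutral.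

At the saddle point the reacting atoms form a ring of five atoms. How far along the path from the complex to the product does that point lie?

At B3LYP-D3(BJ)/def2-SVP in the gas phase: electronic energies, counted from the complex of the two partners; a bond's progress is the share made of its change in Wiberg bond order between the path's two ends. The barrier comes to 22.5 kcal/mol, the reaction energy to -67.5 kcal/mol. The saddle point in numbers: N3-C5 2.20 Å (bond order 0.27) and N4-C9 2.21 Å (bond order 0.28). The 204 steps of its class, computed alike, have a median of 22% for how far the two forming bonds have come at the saddle point, and eight of ten lie between 21% and 24%; here it is 21% on the mean: this step lies at the lower edge of that span, within a point of its end. These steps split at their median reaction energy, -66.6 kcal/mol: the more downhill half has its saddle points at a median of 21%, the other half at 22%: within a point of each other: in this class the two halves do not part; this step is of the more downhill half. Three classes, computed alike and ordered by their median reaction energies, each with that median and, behind it, the median of how far the bonds have come at its saddle points: this step's class, 204 steps: -66.6 kcal/mol, 22%; a 1,3-dipolar cycloaddition of a diazo compound to an imine, 66 steps: -14.9 kcal/mol, 37%; a 1,5-shift of an acyl group between the two oxygens of an enol ester of a 1,3-dicarbonyl compound, 213 steps: +0.2 kcal/mol, 50%. On a next step of this step's class allow for 2 points to either side of the class's median: eight of ten or more of its steps lie within that.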